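`C=[C:2]([CH:1]=O)/[CH:4]=[CH:7]\O`

Let us start with the ring of atoms in which the bonds change, and you can trace it with a finger: C1, C2, C4 and C7. At the saddle point the reacting atoms form a ring of four atoms. Where do these atoms sit in the starting material? Look at `C=[C:2]([CH:1]=O)/[CH:4]=[CH:7]\O`. C2 carries the aldehyde carbon C1 and a terminal methylene group, and it is joined to C4; C4 is joined to C7, which bears the hydroxyl group. Now look at `C=[C:2]=[CH:4][C@H:7](O)[CH:1]=O`. The aldehyde carbon C1 is no longer on C2. It is on C7, next to the hydroxyl group.

What has to happen, then? The C1-C7 bond forms and the C2-C1 bond breaks, so the formyl group moves along the chain from one end of the C2, C4, C7 unit to the other end. C2-C4 rises to a double bond, and with the methylene group still on C2 you get two double bonds meeting at one carbon. C7-C4 drops to a single bond, and C7 becomes a carbon with four different neighbours.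

So much for the drawing. How high is the saddle point for such a shift of a formyl group, and how does the number depend on the level that is asked? Before any energy, you need the convention: the level is B3LYP-D3(BJ)/def2-SVP in the gas phase and the energies are given in electronic energy, unless something else is named; a barrier is counted from the minimum at the reactant end of the path. The saddle point and the minima on both sides of it were optimised there; every other level is a single point on those structures.

For the geometry's own level, the calculation finds a barrier in electronic energy above the minimum at the reactant end of the path at B3LYP-D3(BJ)/def2-SVP in the gas phase that comes to 88.2 kcal/mol. And the far end of the path? There you have a reaction energy in electronic energy between the minima at the two ends of the path at B3LYP-D3(BJ)/def2-SVP in the gas phase that comes to 31.4 kcal/mol.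

Now we go through the other levels, one name after another. The nearest name comes up with a barrier in electronic energy above the minimum at the reactant end of the path at B3LYP/def2-SVP//B3LYP-D3(BJ)/def2-SVP in the gas phase that comes to 87.7 kcal/mol. What separates the two names? At B3LYP-D3(BJ)/def2-SVP, in electronic energy, the D3(BJ) dispersion term moves the barrier, counted from the minimum at the reactant end of the path, by 0.5 kcal/mol, which counts as about the same.

Next on our round is a level with another name for both its parts. It yields a barrier in electronic energy above the minimum at the reactant end of the path at M06-2X/def2-TZVP//B3LYP-D3(BJ)/def2-SVP in the gas phase that comes to 82.7 kcal/mol. Which way is the shift, and by how much? Set against B3LYP-D3(BJ)/def2-SVP, M06-2X/def2-TZVP//B3LYP-D3(BJ)/def2-SVP lowers the barrier, counted from the minimum at the reactant end of the path, by 5.5 kcal/mol, both in electronic energy in the gas phase. The two ends of the path are separated by a reaction energy in electronic energy between the minima at the two ends of the path at M06-2X/def2-TZVP//B3LYP-D3(BJ)/def2-SVP in the gas phase that comes to 23.8 kcal/mol.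

One level remains. Its answer for the saddle point is a barrier in electronic energy above the minimum at the reactant end of the path at ωB97M-V/def2-TZVP//B3LYP-D3(BJ)/def2-SVP in the gas phase that comes to 83.7 kcal/mol. For the two minima it returns a reaction energy in electronic energy between the minima at the two ends of the path at ωB97M-V/def2-TZVP//B3LYP-D3(BJ)/def2-SVP in the gas phase that comes to 23.7 kcal/mol. And the shift of the barrier? Set against B3LYP-D3(BJ)/def2-SVP, ωB97M-V/def2-TZVP//B3LYP-D3(BJ)/def2-SVP lowers the barrier, counted from the minimum at the reactant end of the path, by 4.5 kcal/mol, both in electronic energy in the gas phase.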